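Which bonds change in `C[N+:7](C)([O-:6])[CH2:2]/[CH:4]=[CH:5]/CC#N>>C[N:7](C)[O:6][C@@H:5](CC#N)[CH:4]=[CH2:2]`, and what barrier does the calculation give for this step?

C5-O6 has to form and C2-N7 has to break. As drawn, from left to right, this step is a [2,3]-Meisenheimer rearrangement of an allylic amine oxide. The reactant `C[N+:7](C)([O-:6])[CH2:2]/[CH:4]=[CH:5]/CC#N` is a single neutral molecule with two formal charges: N7 is positive, and O6 on it is negative. Besides O6, N7 bears two methyl groups and the methylene carbon C2. C2 is joined to C4, and C4 is joined by a double bond, drawn trans, to C5. C5 bears one hydrogen and a methylene group that ends in the cyano group. The atoms O6, N7, C2, C4 and C5 form a chain of five, and the new bond joins its two ends. In the same step, C4-C2 rises to a double bond and C5-C4 drops to a single bond. The product `[CH2:2]=[CH:4][C@H:5](CC#N)[O:6][N:7](C)C` has a terminal vinyl group made of C4 and C2. Its C5 is a stereocentre bearing O6, and its N7, now uncharged, is bonded to O6 and the two methyl groups.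

The geometries come from B3LYP-D3(BJ)/def2-SVP; the barriers, electronic energies in the gas phase, count from the reactant at its lowest located minimum. The barrier of this step: 9.6 kcal/mol at B3LYP-D3(BJ)/def2-SVP; 19.8 kcal/mol at ωB97M-V/def2-TZVP; the move, +10.2 kcal/mol. The median move among 91 steps of its class computed alike is +10.7 kcal/mol; eight of ten moves range from +8.9 kcal/mol to +11.9 kcal/mol: this step lies inside that span. For a next step of this class computed alike, add the class's median to its barrier at B3LYP-D3(BJ)/def2-SVP and allow 1.8 kcal/mol either way for the barrier at ωB97M-V/def2-TZVP: of the steps counted, eight of ten or more bear that out. If nothing is added, this step's barrier at B3LYP-D3(BJ)/def2-SVP is 10.2 kcal/mol off the one at ωB97M-V/def2-TZVP; the class's median added gives a sum of 20.3 kcal/mol, 0.5 kcal/mol away: within the allowance. This step is not among the 91 steps counted.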